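I begin with what is drawn. One reactant is `C/[CH:1]=[CH:8]\N`, the same in both members. Its alkene carbons are C1 and C8. C1 bears a methyl group, C8 bears an amino group. The other reactant is `C[N:5](N)[CH3:2]` in the amino member and `C[N:5](O)[CH3:2]` in the hydroxy member. N5 bears two methyl groups, one of them C2, and the group that varies. That group sits directly on N5, an atom that gives up one bond and takes on another.

Next I list the bonds. C2-N5 breaks. C2-C1 forms. N5-C8 forms. C8-C1 drops to a single bond. The four reacting atoms make a ring of four at the saddle point. The products are `CC(C)C(N)N(C)N` and `CC(C)[C@@H](N)N(C)O`.

What would one expect from the structures alone? The forecaster pictured C2 as a cation-like methyl handed to C1. It reasoned that N5 would take on negative character while giving up that methyl. The forecaster argued that a hydroxy group would pull density from N5 and should steady that nitrogen. It thought the amino group would push density onto N5 and should make release of the methyl less favourable. The forecaster judged the amino-bearing nitrogen a stronger nucleophile toward C8, but it thought this would weigh less than the leaving-group side. It expected the hydroxy member to have the lower barrier by a small gap.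

Now I need energies, and I fix the convention: energies are given in electronic energy at B3LYP-D3/TZVP in the gas phase, unless something else is named, and a barrier is counted from the separate reactants, each as the data set optimised it on its own. The energies are the RGD1 data set's own, at B3LYP-D3/TZVP; the set assigned each saddle point to its reaction with a trained classifier and reports no path followed from any of them at a DFT level; bond orders and charges are ours, at B3LYP-D3(BJ)/def2-SVP on the data set's geometries.

On the two barriers, the calculation gives this much: the barrier in electronic energy at B3LYP-D3/TZVP in the gas phase (above the separate reactants, each as the data set optimised it on its own) of the hydroxy member lies 1.8 kcal/mol below that of the amino member. On which member: the blind forecast that the hydroxy member would have the lower barrier holds: the barrier in electronic energy at B3LYP-D3/TZVP in the gas phase (above the separate reactants, each as the data set optimised it on its own) for the hydroxy member, 77.5 kcal/mol, is lower than that for the amino member, 79.3 kcal/mol. On the size of the gap: the blind forecast of 3.0 kcal/mol for the gap by which the hydroxy member would lie below the other, both barriers taken in electronic energy at B3LYP-D3/TZVP in the gas phase (above the separate reactants, each as the data set optimised it on its own), came out 1.2 kcal/mol too large, which counts as a hit.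

I turn to the saddle points. The varied group sits on N5. I ask about the bonds at N5, beginning with the breaking one. For it the calculation finds that C2-N5 at the transition state of the hydroxy member, 1.97 Å, is shorter than that bond at the transition state of the amino member, 2.01 Å. For the forming bond at the same atom it finds that N5-C8 at the transition state of the amino member, 1.69 Å, is longer than that bond at the transition state of the hydroxy member, 1.64 Å.

Then how far each bond has changed. A word on the measure: the bond orders are of Wiberg's kind, in the IAO basis, at B3LYP-D3(BJ)/def2-SVP on the data set's geometries. Within the amino member, N5-C8 is further along than C2-C1 at the transition state of the amino member. Within the hydroxy member, N5-C8 is further along than C2-C1 at the transition state of the hydroxy member, and N5-C8 is further along than C2-N5 at the transition state of the hydroxy member. Setting the two side by side, the two members are about the same in the C2-C1 distance, the share of its change in bond order that C2-C1 has made, the share of its change in bond order that N5-C8 has made and the share of its change in bond order that C2-N5 has made, all at the transition state. On where the saddle point stands, the transition state is central in both members.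

What remains is the product side, where the calculation finds that the reaction energy in electronic energy at B3LYP-D3/TZVP in the gas phase (between the molecules of the two sides, each as the data set optimised it on its own) for the amino member, -20.1 kcal/mol, is lower than that for the hydroxy member, -17.6 kcal/mol.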